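Notes to self on a fork. Both channels begin with the same two reactants, `C=[C:4](C)[CH:6]=O` and `[H]/[N:5]=[CH:9]/N`. In both, the formyl carbon C6 is handed from carbon C4 to the imine nitrogen N5: C6-N5 forms and C4-C6 breaks. The difference lies in what goes to the imine carbon C9.

Channel 2, written out: `C=[C:4](C)[CH:6]=O.[H]/[N:5]=[CH:9]/N>>C=[C:4](C)[CH:9](N)[NH:5][CH:6]=O`. Here C4 itself bonds to C9, meaning that C4-C9 forms, and the product side is one molecule, `C=[C:4](C)[CH:9](N)[NH:5][CH:6]=O`. The reacting atoms C4, C6, N5 and C9 make a ring of four atoms at the saddle point.

Channel 1, written out: `C=[C:4]([CH:6]=O)[CH3:1].[H]/[N:5]=[CH:9]/N>>C=[C:4]=[CH2:1].N[CH2:9][NH:5][CH:6]=O`. Here C9 takes a hydrogen from the methyl group: H1-C9 forms and C1-H1 breaks. C1-C4 rises to a double bond and N5-C9 drops to a single bond, which gives `C=[C:4]=[CH2:1]` beside the formamide `N[CH2:9][NH:5][CH:6]=O`. The ring of reacting atoms at the saddle point has six members: C1, H1, C9, N5, C6 and C4.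

Questions to keep open. How far has the formyl transfer come at each saddle point? How far has the bond to C9 come in each? How high is each barrier?

A definition before any shares: by bond order is meant the Wiberg bond order in the IAO basis, at B3LYP-D3(BJ)/def2-SVP on the data set's geometries.

Channel 2 geometry: the optimised saddle point has C4-C9 at 2.16 Å and C6-N5 at 1.53 Å and C4-C6 at 1.83 Å at the transition state of channel 2. On the shares: C6-N5 has made 66% of its change in bond order, and C4-C6 has made 45% of its change in bond order. For the new carbon-carbon bond, C4-C9 has made 32% of its change in bond order. Setting the two new bonds side by side, at the transition state of channel 2, C6-N5 is further along than C4-C9.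

Channel 1 geometry: the saddle point shows H1-C9 at 1.61 Å and C6-N5 at 1.42 Å and C1-H1 at 1.21 Å and C4-C6 at 2.38 Å at the transition state of channel 1. For the formyl transfer, C6-N5 has made 84% of its change in bond order, and C4-C6 has made 79% of its change in bond order. For the hydrogen transfer, H1-C9 has made 27% of its change in bond order, and C1-H1 has made 29% of its change in bond order. Within the hydrogen transfer, C1-H1 and H1-C9 are about equally far along at the transition state of channel 1. Against the formyl transfer, at the transition state of channel 1, H1-C9 is less advanced than C6-N5, and C4-C6 is further along than C1-H1 at the transition state of channel 1.

Now the energies, with the convention noted once: energies are given in electronic energy at B3LYP-D3/TZVP in the gas phase, unless something else is named, and a barrier is counted from the separate reactants, each as the data set optimised it on its own. The energies are the RGD1 data set's own, at B3LYP-D3/TZVP; the set assigned each saddle point to its reaction with a trained classifier and reports no path followed from any of them at a DFT level; bond orders and charges are ours, at B3LYP-D3(BJ)/def2-SVP on the data set's geometries.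

For the two barriers, the calculation finds that going from channel 1 to channel 2 lowers the barrier in electronic energy at B3LYP-D3/TZVP in the gas phase (above the separate reactants, each as the data set optimised it on its own) by 10.8 kcal/mol, from 65.7 kcal/mol to 54.9 kcal/mol. As the verdict, channel 2 has the lower barrier of the two channels told here.

The product sides differ too: the reaction energy in electronic energy at B3LYP-D3/TZVP in the gas phase (between the molecules of the two sides, each as the data set optimised it on its own) on channel 1, 13.6 kcal/mol, is higher than that on channel 2, -19.4 kcal/mol.

What sets the two saddle points apart? On their position, the transition state is central in both channels. The bond common to both channels is the one to set side by side. In length, C6-N5 at the transition state of channel 1, 1.42 Å, is shorter than that bond at the transition state of channel 2, 1.53 Å. In share, the share of its change in bond order that C6-N5 has made at the transition state of channel 1, 84%, is larger than that at the transition state of channel 2, 66%.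

Does the C6-N5 distance at the transition state go along with the barrier here?

In this pair the lower barrier in electronic energy at B3LYP-D3/TZVP in the gas phase goes with the longer C6-N5 distance at the transition state.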